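Bonds to track in `C[S@:9](=O)c1ccc(OC(F)(F)F)cc1.C[C:1](=[O:2])[O:8][OH:4]>>C[S@:9](=O)(c1ccc(OC(F)(F)F)cc1)=[O:4].C[C:1]([OH:2])=[O:8]`: S9-O4 forms, O4-O8 breaks, O4-H4 breaks, H4-O2 forms. C1-O2 drops to a single bond, and O8-C1 rises to a double bond. As drawn, from left to right, this step is an oxidation of a sulfoxide to a sulfone by a peracid. S9 carries a methyl group, an oxygen and the aryl ring with its trifluoromethoxy group. In the peracid, O4 is the oxygen that carries H4, and O8 is the one on C1.

This step has one saddle point, and its barrier can be quoted as several correct numbers. Which kind of energy is quoted? Counted from where? How far apart do the numbers sit?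

Convention for these notes: unless something else is named, an energy here is an electronic energy at ωB97M-V/def2-TZVP on geometries from B3LYP-D3(BJ)/def2-SVP in the gas phase, and a barrier is counted from the separated molecules. Start with the plain number: the saddle point has a barrier in electronic energy above the separated molecules at ωB97M-V/def2-TZVP//B3LYP-D3(BJ)/def2-SVP in the gas phase that comes to 17.9 kcal/mol.

Now go through the kinds of energy, one at a time. Next along, going from electronic energy to electronic energy with zero-point energy at B3LYP-D3(BJ)/def2-SVP in the gas phase moves the barrier, counted from the separated molecules, by 0.0 kcal/mol, which counts as about the same. The matching value is a barrier in electronic energy with zero-point energy above the separated molecules at ωB97M-V/def2-TZVP//B3LYP-D3(BJ)/def2-SVP in the gas phase that comes to 17.9 kcal/mol. Then, going from electronic energy to enthalpy at B3LYP-D3(BJ)/def2-SVP in the gas phase moves the barrier, counted from the separated molecules, by 0.1 kcal/mol, which counts as about the same. Here the matching value is a barrier in enthalpy above the separated molecules at ωB97M-V/def2-TZVP//B3LYP-D3(BJ)/def2-SVP in the gas phase that comes to 18.0 kcal/mol. The next move is the one to watch: going from electronic energy to free energy (harmonic, 1 atm) at B3LYP-D3(BJ)/def2-SVP in the gas phase raises the barrier, counted from the separated molecules, by 11.0 kcal/mol. The saddle point now has a barrier in free energy (harmonic, 1 atm) above the separated molecules at ωB97M-V/def2-TZVP//B3LYP-D3(BJ)/def2-SVP in the gas phase that comes to 28.9 kcal/mol. Swap the treatment of the low modes: going from electronic energy to free energy (low modes after Grimme, 1 atm) at B3LYP-D3(BJ)/def2-SVP in the gas phase raises the barrier, counted from the separated molecules, by 12.7 kcal/mol. That version has a barrier in free energy (low modes after Grimme, 1 atm) above the separated molecules at ωB97M-V/def2-TZVP//B3LYP-D3(BJ)/def2-SVP in the gas phase that comes to 30.6 kcal/mol.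

A standard state is the reference concentration at which every dissolved species is taken to be when its free energy is quoted. On that footing, the harmonic treatment has a barrier in free energy (harmonic, 1 M) above the separated molecules at ωB97M-V/def2-TZVP//B3LYP-D3(BJ)/def2-SVP in the gas phase that comes to 27.0 kcal/mol. The low-mode treatment has a barrier in free energy (low modes after Grimme, 1 M) above the separated molecules at ωB97M-V/def2-TZVP//B3LYP-D3(BJ)/def2-SVP in the gas phase that comes to 28.7 kcal/mol.

Where does the count start? Two partners offer two zeros: the separated molecules and the complex they form. Taking the second zero, the saddle point has a barrier in electronic energy above the complex of the two partners at ωB97M-V/def2-TZVP//B3LYP-D3(BJ)/def2-SVP in the gas phase that comes to 24.7 kcal/mol. On the same zero, the free-energy figure is a barrier in free energy (harmonic, 1 atm) above the complex of the two partners at ωB97M-V/def2-TZVP//B3LYP-D3(BJ)/def2-SVP in the gas phase that comes to 23.1 kcal/mol. For the gap between the two zeros, counted from the complex of the two partners the barrier in electronic energy at B3LYP-D3(BJ)/def2-SVP in the gas phase is 10.6 kcal/mol higher than counted from the separated molecules. The depth of the complex is no sharp number here: in a double-zeta basis close partners borrow each other's basis functions, and that lowers both the complex and the transition state by a few kcal/mol against the separated molecules.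

Where does the step lead? The products are `CS(=O)(=O)c1ccc(OC(F)(F)F)cc1` and `CC(=O)O`. The step has a reaction energy of -75.9 kcal/mol in electronic energy between the minima at the two ends of the path at ωB97M-V/def2-TZVP//B3LYP-D3(BJ)/def2-SVP in the gas phase. It also has a reaction energy of -61.3 kcal/mol in electronic energy between the minima at the two ends of the path at B3LYP-D3(BJ)/def2-SVP in the gas phase.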